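Look first at what sits on the reacting carbon. In `C[CH2:6][Br:7]` the atom C6 carries a methyl group, two hydrogens and the bromine Br7. The other partner, `[Br-:3]`, is a bare bromide ion with a formal negative charge. On the product side you find `C[CH2:6][Br:3]` and `[Br-:7]`. Br3-C6 forms, and C6-Br7 breaks. What do you notice about the two sides? They are the same pair of molecules, told apart by the labels alone.

The forecaster reasoned that identical molecules on both sides should leave no energy difference between them. For the climb, the forecaster thought of a primary carbon with one methyl neighbour, a good leaving group and a soft nucleophile of moderate strength. It reasoned that the continuum would stabilise the localised charge of the free ion better than the spread-out charge at the saddle point, so that the barrier should stand above its gas-phase counterpart.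

Now you need a convention for the energies: the level is ωB97M-V/def2-TZVP//B3LYP-D3(BJ)/ma-def2-SVP (with p functions on hydrogen) in a conductor-like polarizable continuum model of acetonitrile and the energies are given in electronic energy, unless something else is named; a barrier is counted from the separated molecules; the geometries were optimised in that medium too. For the balance of the two sides, the blind forecast of 0.0 kcal/mol for the reaction energy in electronic energy between the separate, relaxed molecules of the two sides at ωB97M-V/def2-TZVP//B3LYP-D3(BJ)/ma-def2-SVP (with p functions on hydrogen) in a conductor-like polarizable continuum model of acetonitrile came out exactly right, which counts as a hit. How high is the saddle point? The optimised structures lead to a barrier in electronic energy above the separated molecules at ωB97M-V/def2-TZVP//B3LYP-D3(BJ)/ma-def2-SVP (with p functions on hydrogen) in a conductor-like polarizable continuum model of acetonitrile that comes to 19.9 kcal/mol. The blind forecast of 22.0 kcal/mol for the barrier in electronic energy above the separated molecules at ωB97M-V/def2-TZVP//B3LYP-D3(BJ)/ma-def2-SVP (with p functions on hydrogen) in a conductor-like polarizable continuum model of acetonitrile came out 2.1 kcal/mol too high.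

That is one number for this saddle point, and you can quote others. Start with the kind of energy. Zero-point energy is the vibrational energy that a molecule keeps even in its ground vibrational state. Adding it, going from electronic energy to electronic energy with zero-point energy at B3LYP-D3(BJ)/ma-def2-SVP (with p functions on hydrogen) in a conductor-like polarizable continuum model of acetonitrile moves the barrier, counted from the separated molecules, by 0.9 kcal/mol, which counts as about the same. Next, going from electronic energy to enthalpy at B3LYP-D3(BJ)/ma-def2-SVP (with p functions on hydrogen) in a conductor-like polarizable continuum model of acetonitrile moves the barrier, counted from the separated molecules, by 1.0 kcal/mol, which counts as about the same. What about free energy? There, going from electronic energy to free energy (harmonic, 1 atm) at B3LYP-D3(BJ)/ma-def2-SVP (with p functions on hydrogen) in a conductor-like polarizable continuum model of acetonitrile raises the barrier, counted from the separated molecules, by 5.2 kcal/mol. With the low modes treated after Grimme you obtain a barrier in free energy (low modes after Grimme, 1 atm) above the separated molecules at ωB97M-V/def2-TZVP//B3LYP-D3(BJ)/ma-def2-SVP (with p functions on hydrogen) in a conductor-like polarizable continuum model of acetonitrile that comes to 25.4 kcal/mol. Change the standard state as well and you have a barrier in free energy (low modes after Grimme, 1 M) above the separated molecules at ωB97M-V/def2-TZVP//B3LYP-D3(BJ)/ma-def2-SVP (with p functions on hydrogen) in a conductor-like polarizable continuum model of acetonitrile that comes to 23.5 kcal/mol.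

Then the level of theory, on unchanged geometries: with the saddle point and the minima on both sides kept as optimised at B3LYP-D3(BJ)/ma-def2-SVP (with p functions on hydrogen), the barrier in electronic energy above the separated molecules in a conductor-like polarizable continuum model of acetonitrile comes to 15.8 kcal/mol at B3LYP-D3(BJ)/ma-def2-SVP (with p functions on hydrogen), 15.0 kcal/mol at B3LYP-D3(BJ)/def2-TZVP, 18.2 kcal/mol at PBE0-D3(BJ)/def2-TZVP, 21.5 kcal/mol at ωB97X-D/def2-TZVP and 19.9 kcal/mol at ωB97M-V/def2-TZVP.

What does the medium do? For the weakest continuum of the three, going from the gas phase to a conductor-like polarizable continuum model of dichloromethane at B3LYP-D3(BJ)/ma-def2-SVP (with p functions on hydrogen), both on the geometries optimised in a conductor-like polarizable continuum model of acetonitrile, in electronic energy, raises the barrier, counted from the separated molecules, by 15.0 kcal/mol. For the medium of the geometries, going from the gas phase to a conductor-like polarizable continuum model of acetonitrile at B3LYP-D3(BJ)/ma-def2-SVP (with p functions on hydrogen), both on the geometries optimised in a conductor-like polarizable continuum model of acetonitrile, in electronic energy, raises the barrier, counted from the separated molecules, by 16.5 kcal/mol. And for the third medium, going from the gas phase to a conductor-like polarizable continuum model of water at B3LYP-D3(BJ)/ma-def2-SVP (with p functions on hydrogen), both on the geometries optimised in a conductor-like polarizable continuum model of acetonitrile, in electronic energy, raises the barrier, counted from the separated molecules, by 16.7 kcal/mol.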